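`[NH2+]=[C-:6]/[CH:1]=[C:5](/O)[NH:8][CH3:2]`

Ring first: at the saddle point the reacting atoms form a ring of five, C2, N8, C5, C1 and C6, and it belongs to this step: `[NH2+]=[C-:6]/[CH:1]=[C:5](/O)[NH:8][CH3:2]>>[H]/[N:8]=[C:5](O)/[CH:1]=[C:6](/N)[CH3:2]`.

Reading the two sides against each other: C2 is the methyl carbon. On the left it sits on N8, and on the right it sits on C6. So C2-N8 breaks and C2-C6 forms, and the methyl group has moved across the chain from one end to the other. The rest of the chain reorganises with it. The bond between C6 and its nitrogen drops to a single bond, C6-C1 rises to a double bond, C5-C1 drops to a single bond, and C5-N8 rises to a double bond. The hydroxyl group stays on C5, N8 keeps its hydrogen, and the nitrogen on C6 keeps its two hydrogens. The left side carries a negative formal charge on C6 and a positive one on the neighbouring nitrogen; the right side has no formal charges.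

The saddle point and the minima on both sides were optimised at B3LYP-D3(BJ)/def2-SVP. The other two levels are single points on those structures. Open questions for these notes: how high is the barrier at the geometry's own level? What do M06-2X/def2-TZVP and ωB97M-V/def2-TZVP give for this saddle point, and by how much does each number differ from the first?

For the energies, the level is B3LYP-D3(BJ)/def2-SVP in the gas phase and the energies are given in electronic energy, unless something else is named; a barrier is counted from the minimum at the reactant end of the path. This methyl transfer starts with a barrier of 54.1 kcal/mol in electronic energy above the minimum at the reactant end of the path at B3LYP-D3(BJ)/def2-SVP in the gas phase. The first single point gives a barrier of 59.2 kcal/mol in electronic energy above the minimum at the reactant end of the path at M06-2X/def2-TZVP//B3LYP-D3(BJ)/def2-SVP in the gas phase. The second gives a barrier of 58.4 kcal/mol in electronic energy above the minimum at the reactant end of the path at ωB97M-V/def2-TZVP//B3LYP-D3(BJ)/def2-SVP in the gas phase.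

Now the two ends of the path against each other. The step has a reaction energy of -43.6 kcal/mol in electronic energy between the minima at the two ends of the path at B3LYP-D3(BJ)/def2-SVP in the gas phase. Next comes a reaction energy of -44.3 kcal/mol in electronic energy between the minima at the two ends of the path at M06-2X/def2-TZVP//B3LYP-D3(BJ)/def2-SVP in the gas phase. The second single point gives a reaction energy of -44.3 kcal/mol in electronic energy between the minima at the two ends of the path at ωB97M-V/def2-TZVP//B3LYP-D3(BJ)/def2-SVP in the gas phase.

Back to the barrier, for the differences, in the same order of levels. In electronic energy in the gas phase, the change from B3LYP-D3(BJ)/def2-SVP to M06-2X/def2-TZVP//B3LYP-D3(BJ)/def2-SVP raises the barrier, counted from the minimum at the reactant end of the path, by 5.0 kcal/mol. For the second single point, in electronic energy in the gas phase, the change from B3LYP-D3(BJ)/def2-SVP to ωB97M-V/def2-TZVP//B3LYP-D3(BJ)/def2-SVP raises the barrier, counted from the minimum at the reactant end of the path, by 4.3 kcal/mol.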